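As drawn, each molecule carries its groups at or beside the atoms that react. In the diene `C/[CH:3]=[CH:9]/[CH:5]=[CH2:6]` a methyl group sits on the end carbon C3, and the other end, C6, is a bare methylene. In the imine `CC/[CH:7]=[N:2]/C` an ethyl group sits on the carbon C7, and a methyl group sits on N2.

Each end of the diene can bond to either end of the imine, and that is the fork. One pairing is drawn in `C/[CH:3]=[CH:9]/[CH:5]=[CH2:6].CC/[CH:7]=[N:2]/C>>CC[C@@H:7]1[CH2:6][CH:5]=[CH:9][C@H:3](C)[N:2]1C`: C6-C7 forms and C3-N2 forms. This is the meta pairing, and it has an endo path to `CC[C@@H]1CC=C[C@H](C)N1C` and an exo path to `CC[C@H]1CC=C[C@H](C)N1C`. The other pairing is drawn in `C/[CH:3]=[CH:9]/[CH:5]=[CH2:6].CC/[CH:7]=[N:2]/C>>CC[C@@H:7]1[C@@H:3](C)[CH:9]=[CH:5][CH2:6][N:2]1C`: C3-C7 forms and C6-N2 forms. This is the ortho pairing, with an exo path to `CC[C@@H:7]1[C@@H:3](C)[CH:9]=[CH:5][CH2:6][N:2]1C` and an endo path to `CC[C@@H:7]1[C@H:3](C)[CH:9]=[CH:5][CH2:6][N:2]1C`. In the ortho products the methyl and ethyl groups stand on neighbouring ring atoms, whereas in the meta products both flank N2. On all four paths the reacting atoms form a ring of six atoms at the transition state. In all four products C7-N2, C3-C9 and C5-C6 are single bonds and C5-C9 is a double bond.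

Working from the structures alone, the forecaster reasoned that the methyl group on C3 would push electron density through the diene to C6. C6 should then be the better nucleophile and should pair with C7, the electrophilic end of the imine. The forecaster expected that both meta paths would have barriers below both ortho paths, since the ortho pairing would be electronically mismatched and would put two alkyl groups on the bond forming first. The forecaster thought that an endo ethyl group would bring no stabilisation, and it reasoned that exo should lie slightly below endo in the meta family. In the ortho family the exo ethyl group was expected to be forced alongside the methyl group, which should put endo a little below exo.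

The setting, unless another is named: electronic energy, ωB97M-V/def2-TZVP//B3LYP-D3(BJ)/def2-SVP, the gas phase, with a barrier measured from the separated molecules. Now the four barriers. The blind forecast that the barriers would rise in the order the exo meta path, the endo meta path, the endo ortho path and the exo ortho path does not hold: in rising order of the barrier in electronic energy above the separated molecules at ωB97M-V/def2-TZVP//B3LYP-D3(BJ)/def2-SVP in the gas phase: the exo meta path, 23.5 kcal/mol; the exo ortho path, 25.7 kcal/mol, and the endo meta path, 26.1 kcal/mol, about the same; the endo ortho path, 28.2 kcal/mol.

What do the four transition states look like? By bond order is meant the Wiberg bond order in the IAO basis, at B3LYP-D3(BJ)/def2-SVP.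

Begin with the endo meta path and its new bonds C6-C7 and C3-N2. C6-C7 has made 40% of its change in bond order at the transition state of the endo meta path, and C3-N2 has made 41% of its change in bond order. C3-N2 and C6-C7 are about equally far along at the transition state of the endo meta path, and the structure has a synchronicity of 0.99 at the transition state of the endo meta path. The transition state of the endo meta path is central.

The exo ortho path makes the other pair of bonds, C3-C7 and C6-N2. C3-C7 has made 31% of its change in bond order at the transition state of the exo ortho path, and C6-N2 has made 48% of its change in bond order. By this measure, the forecaster's guess that C3-C7, the bond with two alkyl groups, would form first does not hold at this transition state. This structure comes with a synchronicity of 0.79 at the transition state of the exo ortho path, and the transition state of the exo ortho path is early.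

The exo meta path returns to C6-C7 and C3-N2. C6-C7 has made 36% of its change in bond order at the transition state of the exo meta path, and C3-N2 has made 44% of its change in bond order. Here the calculation has a synchronicity of 0.90 at the transition state of the exo meta path, and the transition state of the exo meta path is early.

The endo ortho path, with C3-C7 and C6-N2 again, completes the set. C3-C7 has made 38% of its change in bond order at the transition state of the endo ortho path, and C6-N2 has made 43% of its change in bond order. Its saddle point has a synchronicity of 0.94 at the transition state of the endo ortho path, and the transition state of the endo ortho path is central.

For the two exo paths, the exo meta path is favoured over the exo ortho path, of the paths computed, and the barrier in electronic energy above the separated molecules at ωB97M-V/def2-TZVP//B3LYP-D3(BJ)/def2-SVP in the gas phase of the exo ortho path lies 2.2 kcal/mol above that of the exo meta path. Across all four paths the calculation spans a range of 4.7 kcal/mol between the lowest and the highest value of the barrier in electronic energy above the separated molecules at ωB97M-V/def2-TZVP//B3LYP-D3(BJ)/def2-SVP in the gas phase in the series.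

The products of the two exo paths remain to be placed. Next comes a reaction energy on the exo meta path of -30.9 kcal/mol in electronic energy between the separate, relaxed molecules of the two sides at ωB97M-V/def2-TZVP//B3LYP-D3(BJ)/def2-SVP in the gas phase. Beside it stands a reaction energy on the exo ortho path of -30.3 kcal/mol in electronic energy between the separate, relaxed molecules of the two sides at ωB97M-V/def2-TZVP//B3LYP-D3(BJ)/def2-SVP in the gas phase.

A second set of barriers gives a barrier of 18.2 kcal/mol in electronic energy above the separated molecules at B3LYP-D3(BJ)/def2-SVP in the gas phase on the exo meta path. With it goes a barrier of 20.0 kcal/mol in electronic energy above the separated molecules at B3LYP-D3(BJ)/def2-SVP in the gas phase on the exo ortho path.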